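`[H]/N=C(N)\[C:8](C)=[CH:2]\[NH:4]N=C`

Which bonds change in this step, and at which atoms?

The ring of atoms in which the bonds change has three members at the saddle point: N4, C2 and C8. The step as drawn is `[H]/N=C(N)\[C:8](C)=[CH:2]\[NH:4]N=C>>[H]/N=C(/N)[C@:8]1(C)[CH-:2][N@@H+:4]1N=C`. A carbon-nitrogen bond forms and a carbon-carbon double bond becomes a single bond: this step and the other members of its class, steps that start from one molecule, taken from a public data set and computed anew, share this pattern of bonds. The class takes in which changing bonds share an atom and leaves out all else in a structure; in size the members go up to 10 non-hydrogen atoms.

The reactant is a single open chain, a neutral molecule with no ring and no formal charge on any atom. At its centre stands the double bond between C8 and C2. C8 carries a methyl group and an amidine group, whose carbon holds an amino group and a doubly bonded nitrogen with one hydrogen. C2 carries one hydrogen and N4. N4 carries one hydrogen and a second nitrogen, and that second nitrogen is doubly bonded to a methylene end. N4 and C8 share C2 as their neighbour, and no bond joins them in the reactant.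

In this step the new bond N4-C8 forms and C8-C2 drops to a single bond. The product holds a new three-membered ring of C8, C2 and N4. C8 now bears the methyl group, the amidine group and its two ring neighbours. C2 bears one hydrogen and a formal negative charge. N4 bears one hydrogen, the second nitrogen and a formal positive charge.

The two barriers are taken from the minimum at the reactant end of the path; one level serves throughout, B3LYP-D3(BJ)/def2-SVP, for geometries and harmonic frequencies too; free energies are for an ideal gas at 1 atm, 298.15 K; in this class one molecule passes through the saddle point. From electronic to Gibbs free energy a barrier adds three changes: zero-point energy, thermal enthalpy, and entropy times minus the temperature. The electronic barrier of this step, 80.2 kcal/mol, becomes 79.5 kcal/mol in free energy: the correction amounts to -0.7 kcal/mol. Counted over 77 of the class's steps, the correction has a median of -1.3 kcal/mol; the middle four fifths reach from -2.6 kcal/mol to 0.0 kcal/mol; the step told here lies inside that range. Taking 1.3 kcal/mol off the electronic barrier of each of these steps gave the one in free energy to within 1.3 kcal/mol in at least four cases in five: the margin to keep. The rule's answer for this step is 78.9 kcal/mol, the calculated barrier 79.5 kcal/mol; they part by 0.6 kcal/mol: inside the margin.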